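The reactant `O1[C@@H]2[C@H]1[C@@H:3]1[O:8][C@H:2]21` is a four-membered carbon ring that carries two epoxide rings. C2 and C3 are neighbours in the carbon ring, and O8 bridges them. C2 bears the hydrogen H2, and C3 bears a hydrogen of its own. Each of the two carbons is also joined to a carbon of the other epoxide, which takes no part in the step.

In the product `O1[C@@H]2[C@H]1[CH2:3][O+:8]=[C-:2]2` the former H2 stands on C3, which has become a methylene group. C2 is left with no hydrogen and is drawn with a negative formal charge, next to O8 with a positive one. Reading the two structures side by side, C2-H2 breaks, C3-H2 forms, and C2-C3 breaks. O8-C2, single in the reactant, rises to a double bond as drawn. With C2-C3 gone, both the four-membered ring and the epoxide of O8 are opened, and O8 becomes a member of a five-membered ring that still carries the untouched epoxide.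

At the saddle point C2, C3 and H2 form a three-membered ring, the hydrogen bridging the two carbons between which it moves. O8-C2 lies outside this ring. The saddle point and the minima on both sides of it were optimised at B3LYP-D3(BJ)/def2-SVP, and every other level is applied to these same structures.

How high is the barrier for a hydrogen shift that also cuts a carbon-carbon bond, and what does each level make of it? A convention comes in front of the energies: unless something else is named, an energy here is an electronic energy at B3LYP-D3(BJ)/def2-SVP in the gas phase, and a barrier is counted from the minimum at the reactant end of the path. For the barrier, keeping the structures of the saddle point and of the minima on both sides as B3LYP-D3(BJ)/def2-SVP gave them, the barrier in electronic energy above the minimum at the reactant end of the path in the gas phase is 58.4 kcal/mol at B3LYP-D3(BJ)/def2-SVP, 57.1 kcal/mol at M06-2X/def2-TZVP and 55.9 kcal/mol at ωB97M-V/def2-TZVP.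

What is the energy of the ring-opened product against the reactant? The geometry's own level yields a -8.4 kcal/mol reaction energy in electronic energy between the minima at the two ends of the path at B3LYP-D3(BJ)/def2-SVP in the gas phase. The second level returns a -5.5 kcal/mol reaction energy in electronic energy between the minima at the two ends of the path at M06-2X/def2-TZVP//B3LYP-D3(BJ)/def2-SVP in the gas phase. From the third level comes a -8.2 kcal/mol reaction energy in electronic energy between the minima at the two ends of the path at ωB97M-V/def2-TZVP//B3LYP-D3(BJ)/def2-SVP in the gas phase.

How far does the barrier differ from that of the geometry's own level? For the second level, in electronic energy in the gas phase, the change from B3LYP-D3(BJ)/def2-SVP to M06-2X/def2-TZVP//B3LYP-D3(BJ)/def2-SVP lowers the barrier, counted from the minimum at the reactant end of the path, by 1.2 kcal/mol. For the third level, in electronic energy in the gas phase, the change from B3LYP-D3(BJ)/def2-SVP to ωB97M-V/def2-TZVP//B3LYP-D3(BJ)/def2-SVP lowers the barrier, counted from the minimum at the reactant end of the path, by 2.5 kcal/mol.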